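In `Cl[C:9]#[N+:6][O-:7].c1ccc([C:1](c2ccccc2)=[S:2])cc1>>Cl[C:9]1=[N:6][O:7][C:1](c2ccccc2)(c2ccccc2)[S:2]1` two bonds have to be made: C9-S2 forms between the chlorine-bearing carbon and the sulfur, and O7-C1 forms between the oxygen and the carbon that carries both phenyl rings. No bond is drawn as broken outright, yet S2-C1 drops to a single bond, and C9-N6, drawn triple on the left, is drawn double on the right. The formal charges on N6 and O7 are gone in the product. The new ring holds five atoms: C9, N6, O7, C1 and S2.

The step drawn here, read from left to right, is a 1,3-dipolar cycloaddition of a nitrile oxide to a thiocarbonyl group.

How high is the barrier of this step? The same saddle point can be quoted as several numbers, so which kind of energy is meant, and from which starting point does the count run? The setting, unless another is named: electronic energy, ωB97M-V/def2-TZVP//B3LYP-D3(BJ)/def2-SVP, the gas phase, with a barrier measured from the separated molecules. The calculation finds a barrier that comes to 3.0 kcal/mol in electronic energy above the separated molecules at ωB97M-V/def2-TZVP//B3LYP-D3(BJ)/def2-SVP in the gas phase.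

What happens to that number once the molecules vibrate? Zero-point energy is the vibrational energy that a molecule keeps even at its lowest possible level. With that term the step has a barrier that comes to 3.3 kcal/mol in electronic energy with zero-point energy above the separated molecules at ωB97M-V/def2-TZVP//B3LYP-D3(BJ)/def2-SVP in the gas phase. Next comes a barrier that comes to 2.7 kcal/mol in enthalpy above the separated molecules at ωB97M-V/def2-TZVP//B3LYP-D3(BJ)/def2-SVP in the gas phase.

And what of free energy? The harmonic treatment gives a barrier that comes to 16.0 kcal/mol in free energy (harmonic, 1 atm) above the separated molecules at ωB97M-V/def2-TZVP//B3LYP-D3(BJ)/def2-SVP in the gas phase. The treatment of low modes after Grimme gives a barrier that comes to 15.7 kcal/mol in free energy (low modes after Grimme, 1 atm) above the separated molecules at ωB97M-V/def2-TZVP//B3LYP-D3(BJ)/def2-SVP in the gas phase.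

What does the standard state do? With the other standard state, the harmonic treatment has a barrier that comes to 14.1 kcal/mol in free energy (harmonic, 1 M) above the separated molecules at ωB97M-V/def2-TZVP//B3LYP-D3(BJ)/def2-SVP in the gas phase. The low-mode treatment has a barrier that comes to 13.8 kcal/mol in free energy (low modes after Grimme, 1 M) above the separated molecules at ωB97M-V/def2-TZVP//B3LYP-D3(BJ)/def2-SVP in the gas phase.

From where should the count start? From the complex, the step has a barrier that comes to 9.6 kcal/mol in electronic energy above the complex of the two partners at ωB97M-V/def2-TZVP//B3LYP-D3(BJ)/def2-SVP in the gas phase. The low-mode treatment from that same zero has a barrier that comes to 10.3 kcal/mol in free energy (low modes after Grimme, 1 atm) above the complex of the two partners at ωB97M-V/def2-TZVP//B3LYP-D3(BJ)/def2-SVP in the gas phase.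

How far apart do the two zeros lie? Counted from the complex of the two partners the barrier in electronic energy at B3LYP-D3(BJ)/def2-SVP in the gas phase is 8.9 kcal/mol higher than counted from the separated molecules. Keep basis-set superposition in mind: with a double-zeta basis, partners that sit close use each other's basis functions, so the complex and the saddle point both come out a few kcal/mol too low relative to the separated molecules.

Where does the step lead? The step has a reaction energy of -45.0 kcal/mol in electronic energy between the minima at the two ends of the path at ωB97M-V/def2-TZVP//B3LYP-D3(BJ)/def2-SVP in the gas phase. The step shows a reaction energy of -33.0 kcal/mol in electronic energy between the minima at the two ends of the path at B3LYP-D3(BJ)/def2-SVP in the gas phase.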